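`C/[C:1]([OH:3])=[C:4](/C)[CH:6](C)N`

Student: If the amino group on C6 is swapped for a hydroxy group, how high is the barrier for giving off hydrogen, and what differs at the transition state?

Tutor: Begin with the drawing. The amino member starts from `C/C(O)=C(/C)C(C)N` and runs as `C/[C:1]([OH:3])=[C:4](/C)[CH:6](C)N>>C[C:1](=[O:3])/[C:4](C)=[C:6](\C)N.[H][H]`. H3 sits on O3 and H6 sits on C6, and these two hydrogens leave as one molecule. H3-H6 forms, C6-H6 breaks and O3-H3 breaks. Along the carbon chain, C6-C4 rises to a double bond, C1-C4 drops to a single bond, and C1-O3 rises to a double bond. The reacting atoms form a ring of six atoms at the transition state. The hydroxy member starts from `C/[C:1]([OH:3])=[C:4](/C)[CH:6](C)O`, and its one change is the group on C6. That group stands directly on an atom that gives up a bond, and the same atom carries H6.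

Three questions are open. How high is each barrier? How far has each bond come at each transition state? What charge sits on the two atoms of the breaking bond C6-H6?

Take the energies now. The level is ωB97M-V/def2-TZVP//B3LYP-D3(BJ)/def2-SVP in the gas phase and the energies are given in electronic energy, unless something else is named; a barrier is counted from the minimum at the reactant end of the path. In the calculation, going from the amino member to the hydroxy member raises the barrier in electronic energy above the minimum at the reactant end of the path at ωB97M-V/def2-TZVP//B3LYP-D3(BJ)/def2-SVP in the gas phase by 2.0 kcal/mol, from 80.3 kcal/mol to 82.3 kcal/mol.

Now the transition states. Bond orders are Wiberg bond orders in the IAO basis and charges are IAO charges, at B3LYP-D3(BJ)/def2-SVP. The transition state is early in both members. The group stands on C6. The bond to ask about next is C6-H6, set against O3-H3 and H3-H6.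

At the transition state of the amino member, C6-H6 is further along than O3-H3, and at the transition state of the amino member, H3-H6 is less advanced than C6-H6. Its remaining pair is settled as well: at the transition state of the amino member, O3-H3 and H3-H6 are about equally far along.

Then the other member. C6-H6 is further along than O3-H3 at the transition state of the hydroxy member, and at the transition state of the hydroxy member, H3-H6 is less advanced than C6-H6. For its remaining pair, O3-H3 and H3-H6 are about equally far along at the transition state of the hydroxy member.

How evenly do the bonds change? The amino member shows a synchronicity of 0.77 at the transition state of the amino member, and the hydroxy member shows a synchronicity of 0.82 at the transition state of the hydroxy member. Set side by side, the two members are about the same in the mean share of their change in bond order that the three forming and breaking bonds have made, the charge on O3 and the charge on H3, all at the transition state.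

Where does each path end? In the computed minima, the reaction energy in electronic energy between the minima at the two ends of the path at ωB97M-V/def2-TZVP//B3LYP-D3(BJ)/def2-SVP in the gas phase for the amino member, 12.8 kcal/mol, is lower than that for the hydroxy member, 15.4 kcal/mol.

Return now to the atoms of the breaking bond, starting with the hydrogen that leaves carbon. The charge on H6 at the transition state of the amino member, -0.22 e, is more negative than that at the transition state of the hydroxy member, -0.17 e. At the carbon that carries the group, the charge on C6 at the transition state of the hydroxy member, 0.26 e, is more positive than that at the transition state of the amino member, 0.18 e.

Does the charge on H6 at the transition state go along with the barrier in this pair?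

In this pair the lower barrier in electronic energy above the minimum at the reactant end of the path at ωB97M-V/def2-TZVP//B3LYP-D3(BJ)/def2-SVP in the gas phase goes with the more negative charge on H6 at the transition state.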